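How far along its path does the saddle point of this nitrone and imine step lie, and does the step stand with its class?

Start at the reactant end of the path, where no bond has started to change yet. Two partners stand there, the nitrone `C/[CH:2]=[N+:5](/C)[O-:1]` and the imine `C/[N:7]=[CH:3]/CC(F)F`, and the whole step as drawn is `C/[CH:2]=[N+:5](/C)[O-:1].C/[N:7]=[CH:3]/CC(F)F>>C[C@@H:2]1[N:5](C)[O:1][C@H:3](CC(F)F)[N:7]1C`. As drawn, from left to right, this step is a 1,3-dipolar cycloaddition of a nitrone to an imine.

Take the nitrone atom by atom. C2 is a carbon with one hydrogen and one methyl group, and a double bond joins it to N5. N5 bears the formal positive charge, carries a methyl group of its own, and is bonded to O1, which bears the formal negative charge. The three atoms C2, N5 and O1 make up the reacting chain of this partner, with a methyl group on each of C2 and N5 and no substituent on O1.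

Now the imine. N7 carries a methyl group, and a double bond joins it to C3. C3 has one hydrogen and a methylene group, and that methylene is bonded to a carbon holding two fluorine atoms and one hydrogen. The fluorine-bearing carbon stands two bonds away from C3, and neither C3 nor N7 carries fluorine itself.

Next, match the ends of the two partners. Two new bonds link them: C2-N7 forms between the nitrone carbon and the imine nitrogen, and O1-C3 forms between the nitrone oxygen and the imine carbon. C2-N5 drops to a single bond, and N7-C3 drops to a single bond. N5-O1 is a single line in both drawings.

The product is `C[C@@H:2]1[N:5](C)[O:1][C@H:3](CC(F)F)[N:7]1C`, a neutral saturated ring of five atoms, with C2, N5, O1, C3 and N7 running round it. Both formal charges of the nitrone are gone from this drawing. C2 keeps its methyl group, C3 keeps its fluorinated chain, N5 and N7 keep their methyl groups, and C2 and C3 are both drawn as stereocentres, each with one hydrogen.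

At the saddle point the reacting atoms form a ring of five atoms, and the shape of the transition state is endo.

A bond's progress is the share made of its change in Wiberg bond order from end to end of the path; the energies, electronic, in the gas phase, at B3LYP-D3(BJ)/def2-SVP, count from the complex of the two partners. The barrier comes to 16.9 kcal/mol, the reaction energy to -12.2 kcal/mol. At the saddle point C2-N7 measures 1.96 Å (bond order 0.45) and O1-C3 measures 2.12 Å (bond order 0.34). There the two forming bonds have come 41% of their way on the mean; in its class, 62 steps computed alike, the median is 44% and eight of ten lie between 41% and 47%: this step lies at the lower edge of that span, within a point of its end. Of these steps the half with a reaction energy of -12.4 kcal/mol or under has its saddle points at a median of 43%, the other half at 45%: in this class the bonds have come less far at the saddle points of the more downhill steps; this step is of the less downhill half. Beside two other classes computed alike, from the most downhill on, each with its median reaction energy and the median of how far the bonds have come at its saddle points: 69 steps of the kind a 1,3-dipolar cycloaddition of a nitrile ylide to an alkyne: -89.7 kcal/mol, 17%; this step's own class, 62 steps: -12.4 kcal/mol, 44%; 701 steps of the kind an electrocyclic ring opening of a cyclobutenone to a vinylketene: -1.1 kcal/mol, 59%. On a next step of this step's class allow for 3 points to either side of the class's median: eight of ten or more of its steps lie within that; less far the more downhill that next step is.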